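As drawn in `C[C:3]#[N+:7][CH2-:2].C[C:9]#[C:6]c1cccc(Cl)c1>>C[C:3]1=[N:7][CH2:2][C:9](C)=[C:6]1c1cccc(Cl)c1`, a methyl group sits on C3, two hydrogens sit on C2, and N7 stands between these two carbons with a formal positive charge, while C2 bears the formal negative charge. On the alkyne, a methyl group sits on C9 and an aryl group sits on C6; this aryl group is a phenyl ring with a chlorine atom meta to the ring carbon joined to C6. The step drawn here, read from left to right, is a 1,3-dipolar cycloaddition of a nitrile ylide to an alkyne.

The ylide is a chain of three heavy atoms, C2, N7 and C3, and its two ends are unlike: C2 is a methylene end, and C3 is the nitrile carbon that holds the methyl group. The alkyne offers two carbons, C6 and C9, which are unlike as well: one holds the aryl group, the other a methyl group. Two bonds form in the step, C3-C6 and C2-C9, and none of the bonds drawn breaks. Each end of the ylide thus meets one end of the alkyne: the methyl-bearing C3 is joined to the aryl-bearing C6, and the methylene carbon C2 is joined to the methyl-bearing C9. C6-C9, drawn as a triple bond in the alkyne, is drawn as a double bond in the product. The triple bond between C3 and N7 likewise appears in the product as a double bond. The formal charges on N7 and C2 are gone, and the product is a neutral molecule.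

Reading round the product from C3, the ring runs through N7, C2, C9 and C6 and back to C3, a ring of five atoms. C2 now stands as a ring methylene between N7 and C9. C6 lies between C3 and C9, so its aryl group has a methyl-bearing ring carbon on either side. The new bond C3-C6 links the two double bonds of the ring. The aryl ring with its chlorine atom and both methyl groups pass through the step with their own drawn bonds unchanged.

Energies are electronic, at B3LYP-D3(BJ)/def2-SVP in the gas phase, counted from the complex of the two partners; how far a bond has come means the share made of its change in Wiberg bond order between the path's two ends.

12.8 kcal/mol up to the saddle point, -83.1 kcal/mol from end to end of the path.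

The saddle point in numbers: C3-C6 2.48 Å (bond order 0.16) and C2-C9 2.46 Å (bond order 0.22).

At the saddle point the two forming bonds have come 18% of their way on the mean; its class, 207 steps computed alike, has a median of 19%, with eight of ten from 16% to 20%: this step lies inside that span.

Cut in two at their median reaction energy, -86.8 kcal/mol, these steps stand so: the more downhill half has its saddle points at a median of 18%, the other half at 19%: within a point of each other: in this class the two halves do not part; this step is of the less downhill half.

Three classes computed alike, in the order of their median reaction energies, each with that median and with the median of how far the bonds have come at its saddle points: this step's own class, 207 steps: -86.8 kcal/mol, 19%; 37 steps of the kind a [2+2] cycloaddition of two ketenes to a cyclobutane-1,3-dione: -27.5 kcal/mol, 39%; 218 steps of the kind a [1,5]-sigmatropic shift of a silyl group around a cyclopentadiene ring: +1.8 kcal/mol, 51%.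

On a next step of this step's class allow for 3 points to either side of the class's median: eight of ten or more of its steps lie within that. B3LYP-D3(BJ)/def2-SVP puts this step's reaction energy too high: on the same geometries ωB97M-V/def2-TZVP gives -90.2 kcal/mol. At ωB97M-V/def2-TZVP the median reaction energy for this step's class would be about -92 kcal/mol in place of -86.8 kcal/mol.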